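Let us begin with what the forecaster could see: the two structures, the bonds that change, the level, the medium and the question asked. It could see no number from the calculation, neither an energy nor a distance nor a charge. So we put the same thing on the board. The step as drawn is `CC(C)OC(C)(C)[CH:5]=[O+:1][BH3-:4]>>CC(C)OC(C)(C)[CH2:5][O:1][BH2:4]`. As drawn, from left to right, this step is a hydride shift from boron to carbon in the Lewis adduct of a borane and a carbonyl compound.

Let us read the drawing together. On the left, B4 carries H4 and two more hydrogens and is bound to O1, and O1 is joined by a double bond to C5. Boron bears a formal negative charge and oxygen a formal positive one. C5 has one hydrogen of its own and is attached to a quaternary carbon, which carries two methyl groups and an isopropoxy group. On the right, the former H4 is bonded to C5, C5-O1 drops to a single bond, B4 is still bound to O1, and the formal charges are gone.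

From this drawing the forecaster reasoned that boron on O1 would make C5 strongly electrophilic. It reasoned that negatively charged boron would give up H4 easily. The forecaster thought the step would trade a weak dative bond and a boron-hydrogen bond for a strong carbon-hydrogen bond and a strong covalent boron-oxygen bond. It concluded that the step should run strongly downhill. From there the forecaster inferred that the barrier should stay down and that the transition state should be early. B4-H4 should then be stretched only modestly, and H4-C5 should still be long.

Now to the optimised structures, starting with the bond that H4 has to leave. Where the path starts, the calculation has a B4-H4 distance of 1.22 Å at the reactant end of the path. At the saddle point the computed geometry shows a B4-H4 distance of 1.25 Å at the transition state. The forecast of 1.30 Å for B4-H4 came out 0.05 Å too long, which counts as a hit.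

On the carbon side, the same saddle point has an H4-C5 distance of 2.07 Å. The forecast of 1.55 Å for H4-C5 came out 0.52 Å too short. At the other end of the path we write down an H4-C5 distance of 1.10 Å at the product end of the path.

With the geometry on the board, we can ask how high the climb is. Unless something else is named, barriers are counted from the minimum at the reactant end of the path and given in free energy (harmonic, 1 M), in the gas phase, at ωB97M-V/def2-TZVP//B3LYP-D3(BJ)/def2-SVP. For this step the calculation gives a 13.0 kcal/mol barrier above the minimum at the reactant end of the path, in free energy (harmonic, 1 M) at ωB97M-V/def2-TZVP//B3LYP-D3(BJ)/def2-SVP in the gas phase. The blind forecast of 10.0 kcal/mol for the barrier in free energy (harmonic, 1 M) above the minimum at the reactant end of the path at ωB97M-V/def2-TZVP//B3LYP-D3(BJ)/def2-SVP in the gas phase came out 3.0 kcal/mol too low. Next to that climb we write the overall balance of the step, a -34.9 kcal/mol reaction energy between the minima at the two ends of the path, in free energy (harmonic, 1 M) at ωB97M-V/def2-TZVP//B3LYP-D3(BJ)/def2-SVP in the gas phase.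

Two more kinds of number go on the board now: the charges are IAO charges and the bond orders are of Wiberg's kind, in the IAO basis, at B3LYP-D3(BJ)/def2-SVP. At the saddle point we find an H4-C5 bond order of 0.07 at the transition state and a B4-H4 bond order of 0.86. For the two bonds around O1 we have a C5-O1 bond order of 1.51 and a B4-O1 bond order of 0.56.

Now the charges, each taken at both places on the path. For boron we compare B4 with a charge of -0.25 e at the reactant end of the path with B4 with a charge of -0.19 e at the transition state. The carbon that takes up the hydrogen pairs C5 with a charge of 0.27 e at the reactant end of the path with C5 with a charge of 0.31 e at the transition state. The hydrogen on the move sets H4 with a charge of -0.02 e at the reactant end of the path beside H4 with a charge of -0.03 e at the transition state.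

How far have the bonds come by this point? H4-C5 has covered 5% of the way to its product bond order, and B4-H4 has covered 11% of the way to its product bond order. The two forming and breaking bonds have made 8% of their change in bond order on average, and the calculation reports a synchronicity of 0.63 at the transition state. The path has a single stage. As to where this saddle point stands along the path, the blind forecast that the transition state would be early holds: this is an early transition state.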